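Start with what sits on the carbons that have to react. The diene is `O=[N+]([O-])/[CH:2]=[CH:5]/[CH:8]=[CH2:6]`. The nitro group sits on C2, at one end of the chain C2, C5, C8, C6, and the other end, C6, is a plain methylene. The partner is `C=CC(=O)[CH:7]=[CH2:4]`, a ketone with a vinyl group on each side of the carbonyl. One vinyl arm reacts. In that arm C7 is bonded to the carbonyl carbon and C4 is the methylene end. The second arm stays as drawn and comes through into the product.

There are two ways to line up the ends, and each comes in an endo and an exo form. On the ortho paths, C6-C4 forms and C2-C7 forms. The exo ortho path is drawn as `O=[N+]([O-])/[CH:2]=[CH:5]/[CH:8]=[CH2:6].C=CC(=O)[CH:7]=[CH2:4]>>C=CC(=O)[C@H:7]1[C@H:2]([N+](=O)[O-])[CH:5]=[CH:8][CH2:6][CH2:4]1`. The nitro-bearing carbon ends up bonded directly to the acyl-bearing carbon in a six-membered carbon ring. On the meta paths the pairing swaps: C6-C7 forms and C2-C4 forms. The endo meta path is drawn as `O=[N+]([O-])/[CH:2]=[CH:5]/[CH:8]=[CH2:6].C=CC(=O)[CH:7]=[CH2:4]>>C=CC(=O)[C@@H:7]1[CH2:6][CH:8]=[CH:5][C@H:2]([N+](=O)[O-])[CH2:4]1`. Here C4 stands between the nitro-bearing carbon and the acyl-bearing carbon in the product ring. The rest of the bookkeeping is shared by all four paths. C8-C5 rises to a double bond. C6-C8 drops to a single bond, C5-C2 drops to a single bond and C4-C7 drops to a single bond. The reacting atoms form a ring of six atoms at the transition state, and on every path the ketone's carbonyl group is s-cis to the reacting double bond beside it.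

The forecaster reasoned that the nitro group would give C6 the largest frontier coefficient on the diene side. It reasoned that the ketone would make C4 the most reactive carbon of the other partner. The forecaster argued that pairing C6 with C4 would let the two polarized ends do the bonding, and that both ortho paths would have lower barriers than both meta paths. The forecaster thought that the meta paths would be a worse match, with C2 reaching for C4 and C6 meeting the less reactive C7. The forecaster judged that contact between the carbonyl and the diene framework would reward the endo arrangement. The forecaster expected that endo would come below exo within each pair, and that the endo ortho path would have the lowest barrier of the four and the exo meta path the highest.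

Unless something else is named, an energy here is an electronic energy at ωB97M-V/def2-TZVP on geometries from B3LYP-D3(BJ)/def2-SVP in the gas phase, and a barrier is counted from the separated molecules. The blind forecast that the barriers would rise in the order the endo ortho path, the exo ortho path, the endo meta path and the exo meta path holds as far as the calculation tells them apart: in rising order of the barrier in electronic energy above the separated molecules at ωB97M-V/def2-TZVP//B3LYP-D3(BJ)/def2-SVP in the gas phase: the endo ortho path, 13.1 kcal/mol; the endo meta path, 14.4 kcal/mol, and the exo ortho path, 14.9 kcal/mol, and the exo meta path, 15.3 kcal/mol, about the same.

The charges are IAO charges and the bond orders are of Wiberg's kind, in the IAO basis, at B3LYP-D3(BJ)/def2-SVP. The transition state is early in all four paths.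

Take the paths one at a time, beginning with the exo ortho path. C6-C4 stands at 44% of its change in bond order at the transition state of the exo ortho path, and C2-C7 stands at 23% of its change in bond order. C6-C4 is further along than C2-C7 at the transition state of the exo ortho path. Among the reacting carbons of this structure stand C2 with a charge of -0.09 e at the transition state of the exo ortho path and C7 with a charge of -0.17 e.

The endo ortho path makes the same two bonds. C6-C4 stands at 47% of its change in bond order at the transition state of the endo ortho path, and C2-C7 stands at 20% of its change in bond order. At the transition state of the endo ortho path, C6-C4 is further along than C2-C7. The same two carbons appear as C2 with a charge of -0.10 e at the transition state of the endo ortho path and C7 with a charge of -0.16 e.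

Now the swapped pairing, with the endo meta path. C6-C7 stands at 28% of its change in bond order at the transition state of the endo meta path, and C2-C4 stands at 43% of its change in bond order. Its carbons include C2 with a charge of -0.08 e and C7 with a charge of -0.19 e.

The exo meta path remains. C6-C7 stands at 28% of its change in bond order at the transition state of the exo meta path, and C2-C4 stands at 40% of its change in bond order. On this structure we find C2 with a charge of -0.08 e and C7 with a charge of -0.19 e.

Back to the energies, with the two endo paths side by side: the barrier in electronic energy above the separated molecules at ωB97M-V/def2-TZVP//B3LYP-D3(BJ)/def2-SVP in the gas phase of the endo meta path lies 1.3 kcal/mol above that of the endo ortho path. The endo ortho path is favoured over the endo meta path, of the paths computed. For the two ortho paths, the barrier in electronic energy above the separated molecules at ωB97M-V/def2-TZVP//B3LYP-D3(BJ)/def2-SVP in the gas phase of the exo ortho path lies 1.8 kcal/mol above that of the endo ortho path. Setting the endo ortho path beside the exo meta path, the barrier in electronic energy above the separated molecules at ωB97M-V/def2-TZVP//B3LYP-D3(BJ)/def2-SVP in the gas phase of the endo ortho path lies 2.2 kcal/mol below that of the exo meta path. The series as a whole shows a range of 2.2 kcal/mol between the lowest and the highest value of the barrier in electronic energy above the separated molecules at ωB97M-V/def2-TZVP//B3LYP-D3(BJ)/def2-SVP in the gas phase in the series.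

Turning from the transition states to the products, in rising order of the reaction energy in electronic energy between the separate, relaxed molecules of the two sides at ωB97M-V/def2-TZVP//B3LYP-D3(BJ)/def2-SVP in the gas phase: the exo meta path, -49.9 kcal/mol; the exo ortho path, -48.8 kcal/mol; the endo ortho path, -46.8 kcal/mol, and the endo meta path, -46.7 kcal/mol, about the same.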